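I begin with what the forecaster had. It had the two structures, the bonds that change, the level, the medium and the question. Every number of the calculation stayed hidden from it. I lay the reaction out the way it stood there: `C[C:6](=[O:7])[C:1](CC#N)=[C:9]=[O:3].C1C[C:5](=[O:8])C1>>C[C:6]1=[C:1](CC#N)[C:9](=[O:3])[O:8][C:5]2(CCC2)[O:7]1`.

As drawn, from left to right, this step is a [4+2] cycloaddition of an alpha-oxoketene with a carbonyl compound to a 1,3-dioxin-4-one.

Partner A is `C[C:6](=[O:7])[C:1](=[C:9]=[O:3])CC#N`, which bears C1, O3, C6, O7 and C9, and partner B is `[O:8]=[C:5]1CCC1`, which bears C5 and O8.

I read the drawing slowly. C6 bears the methyl group and O7. C1 bears the cyanomethyl group and stands between C6 and C9. C9 is the central ketene carbon and bears O3. C5 and O8 are the carbonyl group of a four-membered ring ketone. Two bonds form, and I name them: O7-C5 and C9-O8. C6-C1 rises to a double bond. O7-C6 drops to a single bond. C1-C9 drops to a single bond. C5-O8 drops to a single bond. The product holds a six-membered ring, and it shares one carbon with the four-membered ring. That much is drawing, and I am sure of it.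

Now the forecaster's reasoning. The forecaster reasoned that the central ketene carbon C9 was the most electrophilic site. It reasoned that O8 should reach toward C9 first. O7 was thought to be a weak nucleophile toward C5, and that contact should lag well behind. The forecaster expected C9-O8 to be substantially advanced at the transition state. It expected O7-C5 to be still long there. The forecaster judged that one bond well formed and the other barely started would put the transition state midway overall. The forecaster reasoned that the barrier should reflect a ketone's lower reactivity against an aldehyde and the need to organise two molecules.

I leave the forecast there and open the calculation. I take the geometry to begin with, one bond at a time. The saddle point has a single imaginary frequency of 97i cm-1. That mode belongs to the two new contacts: of the stretching of the two forming bonds in the imaginary mode, C9-O8 makes up 75%.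

I start with the ketene carbon and the ring ketone's oxygen. The optimised structure has C9-O8 measuring 2.06 Å at the transition state. The forecast of 1.85 Å for C9-O8 is 0.21 Å shorter than the calculated value.

I move to the second contact. Next comes O7-C5 measuring 2.42 Å. The forecast of 2.35 Å for O7-C5 is 0.07 Å shorter than the calculated value and counts as a hit.

For scale, the finished ring shows C9-O8 measuring 1.37 Å at the product end of the path and O7-C5 measuring 1.43 Å.

Lengths alone leave me short of an answer, and I want a second yardstick. The charges are IAO charges and the bond orders are of Wiberg's kind, in the IAO basis, at B3LYP-D3(BJ)/def2-SVP.

The two new contacts carry a bond order of 0.23 for C9-O8 at the transition state and a bond order of 0.06 for O7-C5. Put as progress, C9-O8 has made 23% of its change in bond order, and O7-C5 has made 6% of its change in bond order. On average the two forming bonds stand at 15% of their change in bond order. The blind forecast that the transition state would be central does not hold: this is an early transition state.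

I turn to the bonds already present in the partners. The chain of partner A shows a bond order of 1.12 for C6-C1 at the transition state, a bond order of 1.71 for O7-C6 and a bond order of 1.46 for C1-C9. Two bonds remain on my list, with a bond order of 1.74 for C5-O8 and a bond order of 2.03 for C9-O3.

Which way does charge move? Here partner B has given up 0.15 e of charge at the transition state, and partner A has taken up 0.15 e of charge at the transition state. I check that on one atom. O8 goes from a charge of -0.41 e on O8 at the reactant end of the path to a charge of -0.36 e on O8 at the transition state.

The frontier orbitals come next. The pair that matters for this direction is the HOMO of partner B at -6.8 eV at B3LYP-D3(BJ)/def2-SVP and the LUMO of partner A at -2.1 eV at B3LYP-D3(BJ)/def2-SVP. Set against the opposite direction, the gap from the HOMO of partner B to the LUMO of partner A at B3LYP-D3(BJ)/def2-SVP, 4.7 eV, is smaller than the gap from the HOMO of partner A to the LUMO of partner B at B3LYP-D3(BJ)/def2-SVP, 6.6 eV.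

Only the energies are left, and I fix their footing now. Barriers are counted from the complex of the two partners; unless something else is named they are given in free energy (harmonic, 1 M), in the gas phase, at ωB97M-V/def2-TZVP//B3LYP-D3(BJ)/def2-SVP.

The whole step comes with a -18.5 kcal/mol reaction energy in free energy (harmonic, 1 M) between the minima at the two ends of the path at ωB97M-V/def2-TZVP//B3LYP-D3(BJ)/def2-SVP in the gas phase.

The climb itself comes out as a 13.2 kcal/mol barrier in free energy (harmonic, 1 M) above the complex of the two partners at ωB97M-V/def2-TZVP//B3LYP-D3(BJ)/def2-SVP in the gas phase. The blind forecast of 18.0 kcal/mol for the barrier in free energy (harmonic, 1 M) above the complex of the two partners at ωB97M-V/def2-TZVP//B3LYP-D3(BJ)/def2-SVP in the gas phase lies 4.8 kcal/mol over the calculated value.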